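Question: how does the step `[BH3-:1][NH3+:9].N#CC[N:6]=[CH2:5]>>[BH2:1][NH2:9].N#CC[NH:6][CH3:5]` run from its reactant end to its product end, bond by bond?

At the reactant end stand two molecules, `[BH3-:1][NH3+:9]` and `N#CC[N:6]=[CH2:5]`. In the molecule on the left, B1 and N9 are joined by a single bond, B1 carries a formal negative charge and N9 a formal positive one. Each of these two atoms bears three hydrogens, and the two hydrogens that move are H1 on B1 and H9 on N9. In the other molecule, C5 and N6 are joined by a double bond. C5 is a methylene end, and N6 is also joined to a carbon that bears the cyano group, which is drawn alike on both sides of the reaction.

The step drawn here, read from left to right, is a transfer of two hydrogens from an amine borane to an imine.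

On the right of the arrow stand `[BH2:1][NH2:9]` and `[CH3:5][NH:6]CC#N`. Comparing the two sides, two bonds must form, H9-N6 and H1-C5, and two must break, H9-N9 and B1-H1. So H9 passes from N9 to N6, and H1 passes from B1 to C5. The formal charges on B1 and N9 are gone on the right, and C5-N6 is drawn there as a single bond, with C5 now a methyl group.

To follow this in numbers, note that barriers are counted from the complex of the two partners; unless something else is named they are given in electronic energy, in the gas phase, at B3LYP-D3(BJ)/def2-SVP. Note also that bond orders are Wiberg bond orders in the IAO basis and charges are IAO charges.

Where on the path does the transition state lie? The transition state comes at 47% of the stretch of the path in which the bonds change. Judged by how far the bond changes have come at the transition state, 38% on average (under 40% early, over 60% late), the transition state is early; the per cent of the stretch says where it lies on the way, which is another measure.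

The atoms to watch there are H9, held by N9 and N6, and H1, held by B1 and C5. At 47% of the stretch of the path in which the bonds change the electronic energy at B3LYP-D3(BJ)/def2-SVP in the gas phase is 12.1 kcal/mol above the complex of the two partners, with H9-N6 at 1.48 Å (bond order 0.30), H1-C5 at 1.40 Å (0.43), H9-N9 at 1.16 Å (0.60), B1-H1 at 1.38 Å (0.51).

How high is the climb to this point? The calculation gives a 12.1 kcal/mol barrier in electronic energy above the complex of the two partners at B3LYP-D3(BJ)/def2-SVP in the gas phase. Beside it stands a 17.7 kcal/mol barrier in electronic energy above the complex of the two partners at ωB97M-V/def2-TZVP//B3LYP-D3(BJ)/def2-SVP in the gas phase.

Do the two bonds at H9 change together or one after the other? Along the path H9-N6 and H9-N9 change together. In figures, H9-N6 reaches half of its change at 54% of the stretch of the path in which the bonds change, and H9-N9 reaches half of its change at 54% of that stretch.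

And how do the two bonds at H1 stand at the transition state? At the transition state, B1-H1 and H1-C5 are about equally far along. For these two bonds, H1-C5 reaches half of its change at 49% of the stretch of the path in which the bonds change, and B1-H1 reaches half of its change at 48% of that stretch.

The path has a single stage.

On the far side of the transition state, the bonds to watch are H9-N6 and H1-C5, along with what remains of H9-N9 and B1-H1. At 97% of the stretch of the path in which the bonds change the electronic energy at B3LYP-D3(BJ)/def2-SVP in the gas phase is 19.5 kcal/mol below the complex of the two partners, with H9-N6 at 1.02 Å (bond order 0.86), H1-C5 at 1.11 Å (0.88), H9-N9 at 2.00 Å (0.05), B1-H1 at 1.91 Å (0.07).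

The point at 97% of that stretch is not the path's end: its energy stands 9.7 kcal/mol above the minimum at the product end of the path. The step has a -29.2 kcal/mol reaction energy in electronic energy between the minima at the two ends of the path at B3LYP-D3(BJ)/def2-SVP in the gas phase.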